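Which bonds have to be made and broken in `CC(C)C/[CH:4]=[CH:2]/[CH2:5][B:9]1OCCO1>>CC(C)C[C@@H:4]([CH:2]=[CH2:5])[B:9]1OCCO1`, and how high is the barrier of this step? The bond to be made is B9-C4, and the bond to be broken is B9-C5. In the same step C5-C2 rises to a double bond and C2-C4 drops to a single bond. The step drawn here, read from left to right, is a 1,3-borotropic shift of an allylboron compound. The step has one molecule on each side of the arrow, and every atom of the product comes from the reactant. In the reactant, boron atom B9 stands in a five-membered ring made up of B9, two oxygen atoms and two methylene carbons, and its remaining bond goes to C5. C5 is a methylene carbon joined to B9 and C2. C2 bears one hydrogen and is doubly bonded to C4. C4 bears one hydrogen and an isobutyl group, and the double bond between C4 and C2 is drawn trans, with the isobutyl group and C5 on opposite sides. The reactant has no stereocentre. What is new in the product is a stereocentre at C4, drawn in one configuration: C4 now bears boron, hydrogen, the isobutyl group and a vinyl group made up of C2 and C5, with C5 as its terminal methylene carbon. The five-membered ring and the isobutyl group stand unchanged on both sides of the arrow, both oxygen atoms stay on boron, and no hydrogen moves from one carbon to another. Both barriers are electronic energies in the gas phase, counted from the reactant at its lowest located minimum, on geometries from B3LYP-D3(BJ)/def2-SVP. The barrier of this step: 42.4 kcal/mol at B3LYP-D3(BJ)/def2-SVP; 40.9 kcal/mol at ωB97M-V/def2-TZVP; the move, -1.5 kcal/mol. Among the 131 steps of its class computed alike the median move is -1.6 kcal/mol; between -2.9 kcal/mol and -0.5 kcal/mol lie eight of ten: this step lies inside that span. In eight of ten or more of these steps the class's median, added to the barrier at B3LYP-D3(BJ)/def2-SVP, gave the barrier at ωB97M-V/def2-TZVP to within 1.3 kcal/mol: on a next step of the class computed alike allow for that much. For this step too the sum came within the allowance: 40.8 kcal/mol, 0.1 kcal/mol from its barrier at ωB97M-V/def2-TZVP; with nothing added the two barriers lie 1.5 kcal/mol apart; this step is one of the 131 steps counted.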